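Two aryl groups sit on the reacting atoms of `Fc1cc(F)cc([C:9](=[O:3])[N-:4][N+:6]#[C:8]c2ccccc2)c1>>Fc1cc(F)cc(-[c:9]2[o:3][c:8](-c3ccccc3)[n:6][n:4]2)c1`: C9 bears a phenyl ring carrying two fluorine atoms, meta to each other, and C8 bears an unsubstituted phenyl ring. The step drawn here, read from left to right, is a ring closure of an N-acyl nitrile imine to a 1,3,4-oxadiazole.

What links these two carbon atoms in the reactant? A chain of five atoms runs from O3 through C9, N4 and N6 to C8. O3 is a carbonyl oxygen, doubly bonded to C9 and bonded to nothing else. N4 stands next to that carbonyl carbon and carries the formal negative charge. N6 carries the formal positive charge and is triply bonded to C8, which has the phenyl ring as its other neighbour. The two charges cancel, and the molecule is neutral overall. None of the five chain atoms bears a hydrogen.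

Which bonds change? One bond forms: C8-O3, joining the two ends of the chain. C9-O3 drops to a single bond. N4-C9 rises to a double bond. C8-N6 drops to a double bond.

What stays as it was? No atom leaves and none joins, so the product is an isomer of the reactant. The bonds of the two aryl rings and their fluorine atoms are absent from the list of changes.

What is new in the product? It has a five-membered ring in which O3 stands between C8 and C9, and the two nitrogen atoms stand side by side. C8 now bears O3, N6 and the phenyl ring, C9 bears O3, N4 and the fluorinated ring, and the formal charges are gone.

Electronic energies in the gas phase, barriers from the reactant at its lowest located minimum; both levels on geometries from B3LYP-D3(BJ)/def2-SVP. This step's barrier reads 6.8 kcal/mol at B3LYP-D3(BJ)/def2-SVP and 5.4 kcal/mol at ωB97M-V/def2-TZVP, a move by -1.4 kcal/mol. The 44 steps of its class computed alike show -1.4 kcal/mol in the median for that change, eight of ten between -2.2 kcal/mol and -1.3 kcal/mol: this step lies inside that span. In eight of ten or more of these steps the class's median, added to the barrier at B3LYP-D3(BJ)/def2-SVP, gave the barrier at ωB97M-V/def2-TZVP to within 0.8 kcal/mol: on a next step of the class computed alike allow for that much. Held against this step: the sum, 5.4 kcal/mol, lies 0.0 kcal/mol from the barrier at ωB97M-V/def2-TZVP, 5.4 kcal/mol: inside the allowance.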